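Read the drawing first and trust nothing else. In `COC(=O)[c:5]1[cH:9][cH:1]oc(=O)[cH:3]1`, C1 is bonded to the ring oxygen and to C9, C3 is bonded to the ring carbonyl carbon and to C5, and C5 carries the ester group. In `CO[C:2]#[CH:6]`, C2 carries the methoxy group and C6 carries a hydrogen. The step as drawn is `COC(=O)[c:5]1[cH:9][cH:1]oc(=O)[cH:3]1.CO[C:2]#[CH:6]>>COC(=O)[C:5]1=[CH:9][C@H:1]2OC(=O)[C@@H:3]1[C:2](OC)=[CH:6]2`. As drawn, from left to right, this step is a Diels-Alder reaction of a 2-pyrone with an alkyne. Two bonds form, C3-C2 and C1-C6, and C5-C9 rises to a double bond, while C1-C9 and C3-C5 drop to single bonds and C2-C6 drops from a triple to a double bond.

What would one expect from these structures? The forecaster reasoned that electrons would run from the alkyne toward the pyrone ring. It thought the methoxy group would push density onto C6. It judged that the ester group and the ring carbonyl would pull density out of the ring, with C1 as the most electrophilic site. It expected C1-C6 to change before C3-C2. The forecaster argued that an alkyne could not easily carry a discrete zwitterion. The path should then run in one stage through a single transition state. That transition state was expected to be central. The forecaster reasoned that the ring would resist being bent and that an alkyne would be a poor partner. The methoxy and ester groups should help, and the forecaster guessed a figure for the barrier from that balance.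

The terms of the test come first: energies are given in electronic energy at B3LYP-D3(BJ)/def2-SVP in the gas phase, unless something else is named, and a barrier is counted from the complex of the two partners. By bond order is meant the Wiberg bond order in the IAO basis, by charge the IAO charge.

Where do C2 and C6 stand against C3 and C1? 2% into the stretch of the path in which the bonds change, the electronic energy at B3LYP-D3(BJ)/def2-SVP in the gas phase stands at 15.4 kcal/mol above the complex of the two partners; C3-C2 is 2.61 Å long (bond order 0.06), C1-C6 is 2.61 Å long (0.06).

Where on this stretch does the saddle point lie? The transition state lies at 37% of the stretch of the path in which the bonds change.

How high is it? The calculation gives a 26.5 kcal/mol barrier in electronic energy above the complex of the two partners at ωB97M-V/def2-TZVP//B3LYP-D3(BJ)/def2-SVP in the gas phase. Beside it stands a 24.4 kcal/mol barrier in electronic energy above the complex of the two partners at B3LYP-D3(BJ)/def2-SVP in the gas phase. The blind forecast of 21.0 kcal/mol for the barrier in electronic energy above the complex of the two partners at B3LYP-D3(BJ)/def2-SVP in the gas phase came out 3.4 kcal/mol too low.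

As to its character, the blind forecast that the transition state would be central does not hold: the two forming bonds have made 30% of their change in bond order at the transition state, on average: by that measure (under 40% early, over 60% late) it is early; where it lies on the way, in per cent of the stretch, is another measure.

How do C1-C6 and C3-C2 compare at the transition state? C1-C6 and C3-C2 are about equally far along at the transition state. The blind forecast that C1-C6 would change before C3-C2 along the path does not hold: along the path C1-C6 and C3-C2 change together. For the shape of the path, the forecast that the path would run in one stage holds: along the path the bonds change in one stage.

What of C3-C2 and C1-C6 further on? 50% into the stretch of the path in which the bonds change, the electronic energy at B3LYP-D3(BJ)/def2-SVP in the gas phase stands at 21.3 kcal/mol above the complex of the two partners; C3-C2 is 2.12 Å long (bond order 0.46), C1-C6 is 2.13 Å long (0.50).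

At 50% of that stretch the path is not yet at its end: the energy there lies 63.2 kcal/mol above the minimum at the product end of the path. The calculation finds a reaction energy of -41.9 kcal/mol in electronic energy between the minima at the two ends of the path at B3LYP-D3(BJ)/def2-SVP in the gas phase.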